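The question is this: starting from `C=[C:4](C/[C:2](C)=[CH:9]\C)[CH:1]=O`, how high is the barrier on each of two rival paths, and in what do their transition states differ?

As drawn, C4 carries the formyl carbon C1, a methylene end and a methylene link to C2. C2 bears a methyl group and is double-bonded to C9, and C9 bears a methyl group and one hydrogen. Both paths change the same bonds: C4-C2 forms, C1-C9 forms, C4-C1 breaks and C2-C9 drops to a single bond. The formyl group thus moves from C4 to C9. The drawn product has a three-membered ring made of C4, C2 and the methylene between them, and the methylene end stays on C4. At the transition state of each path, the reacting atoms form a ring of four atoms. As drawn, path 1 ends at `C=[C:4]1C[C@:2]1(C)[C@H:9](C)[CH:1]=O`, with the configuration at C2 and C9 marked, and path 2 ends at `C=C1CC1(C)C(C)C=O`, with the same connectivity and no configuration drawn. The paths make and break the same bonds, and the drawing does not tell whether their products differ. The reactant is achiral, so the reaction gives both enantiomers, and the hand drawn cannot explain a gap between the paths.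

The forecaster reasoned that both paths would pass through the same sort of transition region at the same main cost. The forecaster thought that only the arrangement of the substituents would tell them apart. The forecaster pictured path 1 as a well-aligned track for the formyl group, with the methyl group on C9 turned away. Path 2 was thought to bring the methyl groups on C2 and C9 close to each other or to bring the formyl group close to the chain. The forecaster expected that this would add a real penalty on path 2. The forecaster expected that path 1 would have the lower barrier by a small margin.

Unless something else is named, an energy here is an electronic energy at ωB97M-V/def2-TZVP on geometries from B3LYP-D3(BJ)/def2-SVP in the gas phase, and a barrier is counted from the minimum at the reactant end of the path. On the order of the two barriers, the blind forecast that path 1 would have the lower barrier does not hold: the barrier in electronic energy above the minimum at the reactant end of the path at ωB97M-V/def2-TZVP//B3LYP-D3(BJ)/def2-SVP in the gas phase on path 1, 82.5 kcal/mol, is higher than that on path 2, 75.6 kcal/mol. The blind forecast of 2.0 kcal/mol for the gap by which path 1 would lie below the other, both barriers taken in electronic energy above the minimum at the reactant end of the path at ωB97M-V/def2-TZVP//B3LYP-D3(BJ)/def2-SVP in the gas phase, came out 8.9 kcal/mol too large.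

Path 2 has a lower barrier than path 1, of the paths computed: the barrier in electronic energy above the minimum at the reactant end of the path at ωB97M-V/def2-TZVP//B3LYP-D3(BJ)/def2-SVP in the gas phase of path 2 lies 6.9 kcal/mol below that of path 1, though this does not show that one product is favoured over another. For the products, the reaction energy in electronic energy between the minima at the two ends of the path at ωB97M-V/def2-TZVP//B3LYP-D3(BJ)/def2-SVP in the gas phase on path 1, 18.8 kcal/mol, and that on path 2, 18.8 kcal/mol, are about the same.

What remains is the structure of the two transition states. By bond order is meant the Wiberg bond order in the IAO basis, by charge the IAO charge, at B3LYP-D3(BJ)/def2-SVP. The transition state is central in both paths, and the two paths are about the same in the C4-C1 distance, the charge on C4 and the charge on C1, all at the transition state.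

The computed saddle point of path 1 has lengths of 1.63 Å for C4-C2 and 1.73 Å for C1-C9 and 1.71 Å for C4-C1 at the transition state of path 1. Here C1-C9 and C4-C2 are about equally far along at the transition state of path 1, and C4-C2 is further along than C4-C1 at the transition state of path 1.

The optimised saddle point of path 2 has lengths of 1.80 Å for C4-C2 and 1.63 Å for C1-C9 and 1.68 Å for C4-C1 at the transition state of path 2. At the transition state of path 2, C4-C2 is less advanced than C1-C9, and at the transition state of path 2, C4-C1 is less advanced than C1-C9.

The two new bonds can now be set side by side: C4-C2 at the transition state of path 1, 1.63 Å, is shorter than that bond at the transition state of path 2, 1.80 Å, and C1-C9 at the transition state of path 2, 1.63 Å, is shorter than that bond at the transition state of path 1, 1.73 Å.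

The two carbons of the old double bond can be compared in the same way: the charge on C9 at the transition state of path 2, -0.16 e, is more negative than that at the transition state of path 1, -0.11 e, and the charge on C2 at the transition state of path 1, 0.07 e, is more negative than that at the transition state of path 2, 0.17 e.

Does the barrier go along with the charge on C9 at the transition state?

In this pair the lower barrier in electronic energy above the minimum at the reactant end of the path at ωB97M-V/def2-TZVP//B3LYP-D3(BJ)/def2-SVP in the gas phase goes with the more negative charge on C9 at the transition state.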